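Look first at what the forecaster could see, and at what it could not. You get the same view: the structures, the bonds that change and the question asked, with no number from the calculation. Here is the step as drawn: `C[C:9]#[N+:6][CH2-:1].COC(=O)[C:4]#[C:5]C>>COC(=O)[C:4]1=[C:5](C)[C:9](C)=[N:6][CH2:1]1`. As drawn, from left to right, this step is a 1,3-dipolar cycloaddition of a nitrile ylide to an alkyne. Partner A is `[CH2-:1][N+:6]#[C:9]C`, which bears C1, N6 and C9, and partner B is `C[C:5]#[C:4]C(=O)OC`, which bears C4 and C5.

What can you read off these drawings? In partner A the methylene end, C1, bears a formal negative charge, and its neighbour N6 bears a formal positive charge. C9 stands on the other side of N6 and carries a methyl group. In partner B the ester group sits on C4 and a methyl group sits on C5, with a triple bond between those two carbons. Two bonds form, C9-C5 and C1-C4. The product is a five-membered ring with one nitrogen in it. In that ring C5-C4 is drawn double, N6-C9 has also gone from triple to double, and the ester group and the methyl groups on C5 and C9 are all still in place.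

What would someone make of this with no computer at hand? The forecaster reasoned that C1 would be a strong nucleophile and that C9 would be the electrophilic end of the dipole, a premise that is probably mistaken, since in a simple nitrile ylide the nitrile carbon, here C9, is usually the more nucleophilic end. It reasoned that the ester group on C4 would polarise the alkyne. The forecaster judged that C1 would miss the most electrophilic alkyne carbon in this pairing. It expected that supposed mismatch to make the transition state more balanced. C1-C4 should still be the shorter of the two forming bonds, since on the forecaster's premise the carbanion carbon should be the better donor.

And the height of the barrier? The forecaster thought the methyl groups would raise it. It reasoned that a bimolecular step would carry a further free-energy cost from lost entropy. How would the transition state look? The forecaster pictured both forming bonds as long and the alkyne as only slightly bent. It concluded that the transition state would sit early along the path.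

Now open the calculation. What follows is free energy (low modes after Grimme, 1 atm) at ωB97M-V/def2-TZVP on geometries from B3LYP-D3(BJ)/def2-SVP in the gas phase, with each barrier counted from the separated molecules, wherever nothing else is named. The path has a single stage. How high is the climb? The calculation gives a barrier of 17.8 kcal/mol above the separated molecules, in free energy (low modes after Grimme, 1 atm) at ωB97M-V/def2-TZVP//B3LYP-D3(BJ)/def2-SVP in the gas phase. The blind forecast of 24.0 kcal/mol for the barrier in free energy (low modes after Grimme, 1 atm) above the separated molecules at ωB97M-V/def2-TZVP//B3LYP-D3(BJ)/def2-SVP in the gas phase lies 6.2 kcal/mol over the calculated value.

Next, the two forming bonds at the saddle point. The optimised structure has a C9-C5 distance of 2.34 Å at the transition state. The forecast of 2.45 Å for C9-C5 is 0.11 Å longer than the calculated value and counts as a hit. The same structure also has a C1-C4 distance of 2.66 Å. The forecast of 2.30 Å for C1-C4 is 0.36 Å shorter than the calculated value. The guess that C1-C4 would be the shorter of the two forming bonds does not hold. For scale, the path ends with a C9-C5 distance of 1.49 Å at the product end of the path and a C1-C4 distance of 1.50 Å. The whole step comes to a reaction energy of -81.5 kcal/mol between the separate, relaxed molecules of the two sides, in free energy (low modes after Grimme, 1 atm) at ωB97M-V/def2-TZVP//B3LYP-D3(BJ)/def2-SVP in the gas phase.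

Which orbital pair lies closer in energy? The gap from the HOMO of partner A to the LUMO of partner B at B3LYP-D3(BJ)/def2-SVP, 4.3 eV, is smaller than the gap from the HOMO of partner B to the LUMO of partner A at B3LYP-D3(BJ)/def2-SVP, 7.2 eV. In that comparison, partner A contributes the HOMO of partner A at -5.3 eV at B3LYP-D3(BJ)/def2-SVP and partner B contributes the LUMO of partner B at -1.0 eV at B3LYP-D3(BJ)/def2-SVP.

What do the partners pay to reach the saddle point? The first cost is an electronic distortion energy of partner A of 7.6 kcal/mol at B3LYP-D3(BJ)/def2-SVP in the gas phase. The second is an electronic distortion energy of partner B of 6.6 kcal/mol at B3LYP-D3(BJ)/def2-SVP in the gas phase. Set beside them stands an electronic interaction energy of -13.1 kcal/mol between the two distorted partners at the transition state at B3LYP-D3(BJ)/def2-SVP in the gas phase.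

You need one convention now: the charges are IAO charges and the bond orders are of Wiberg's kind, in the IAO basis, at B3LYP-D3(BJ)/def2-SVP. How much charge has moved at the saddle point? Partner A has given up 0.20 e of charge at the transition state, and partner B has taken up 0.20 e of charge at the transition state.

How far have the bonds come? The computed structure has C9-C5 with a bond order of 0.24 at the transition state and C1-C4 with a bond order of 0.13. Inside the partners, the saddle point has C5-C4 with a bond order of 2.51 and C1-N6 with a bond order of 1.51. Put as progress, C9-C5 stands at 22% of its change in bond order, and C1-C4 stands at 13% of its change in bond order. On average the two forming bonds stand at 18% of their change in bond order. The blind forecast that the transition state would be early holds: the saddle point is early.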